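The bonds to be made and broken in `O=C(C(F)(F)F)[C:1]1=[CH:13][CH:5]=[CH:11][CH2:9][CH2:6]1.N#C/[CH:4]=[CH:7]\C#N>>O=C(C(F)(F)F)[c:1]1[cH:13][cH:5][cH:11][cH:9][cH:6]1.N#C[CH2:4][CH2:7]C#N` are these: H9-C4 and H6-C7 form, while H9-C9 and C6-H6 break. The step drawn here, read from left to right, is a transfer of two hydrogens from a dihydroarene to an alkene, drawn as one step. Partner A is `O=C([C:1]1=[CH:13][CH:5]=[CH:11][CH2:9][CH2:6]1)C(F)(F)F`, which bears C1, H6, C5, C6, C9, C11, H9 and C13, and partner B is `N#C/[CH:4]=[CH:7]\C#N`, which bears C4 and C7.

Partner A is a six-membered ring with two double bonds drawn in it. Its carbons C9 and C6 are neighbours, and each is a methylene carbon holding one of the hydrogens that leave. C6 is bonded to C1, and C1 bears a carbonyl group that carries a trifluoromethyl group. In partner B, C4 and C7 are joined by the double bond, and each bears a cyano group. Both hydrogens have to cross from the ring to the alkene. Do they cross in one stage or in two? What does the structure at the saddle point look like, and which partner gives up electrons on the way there?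

Along the path the bonds change in one stage. The saddle point shows lengths of 1.43 Å for H9-C4 and 1.52 Å for H6-C7 and 1.34 Å for H9-C9 and 1.26 Å for C6-H6 at the transition state. The two breaking bonds start from H9-C9 at 1.11 Å at the reactant end of the path and C6-H6 at 1.10 Å. The two forming bonds arrive at H9-C4 at 1.10 Å at the product end of the path and H6-C7 at 1.10 Å.

Bond orders are Wiberg bond orders in the IAO basis and charges are IAO charges, at B3LYP-D3(BJ)/def2-SVP. How far has each bond come? On the side of H9, H9-C9 has made 47% of its change in bond order at the transition state and H9-C4 has made 44% of its change in bond order. On the side of H6, C6-H6 has made 38% of its change in bond order and H6-C7 has made 35% of its change in bond order. Across the four, on average the four forming and breaking bonds stand at 41% of their change in bond order, and this is a central transition state.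

What of the carbon frameworks between the hydrogens? The optimised structure has C9-C6 with a bond order of 1.13 at the transition state and C4-C7 with a bond order of 1.27.

The direction of electron flow comes next. Here partner A has given up 0.26 e of charge at the transition state, and partner B has taken up 0.26 e of charge at the transition state. The alkene carbons carry part of it: C4 shows a charge of -0.14 e on C4 at the reactant end of the path and a charge of -0.22 e on C4 at the transition state. For C7 the calculation has a charge of -0.12 e on C7 at the reactant end of the path and a charge of -0.21 e on C7 at the transition state.

How high does the step climb? The level is ωB97M-V/def2-TZVP//B3LYP-D3(BJ)/def2-SVP in the gas phase and the energies are given in free energy (harmonic, 1 atm), unless something else is named; a barrier is counted from the separated molecules. The calculation gives a barrier in free energy (harmonic, 1 atm) above the separated molecules at ωB97M-V/def2-TZVP//B3LYP-D3(BJ)/def2-SVP in the gas phase that comes to 39.5 kcal/mol. What does it take to bring each partner into its shape at the saddle point? In the division of the electronic barrier, the 34.6 kcal/mol of electronic energy to distort partner A, the 12.4 kcal/mol of electronic energy to distort partner B and the electronic interaction energy of -27.9 kcal/mol between them add up to the barrier of 19.1 kcal/mol in electronic energy above the separated molecules at B3LYP-D3(BJ)/def2-SVP in the gas phase. Where does the step end? Its end point lies at a reaction energy of -36.0 kcal/mol in free energy (harmonic, 1 atm) between the separate, relaxed molecules of the two sides at ωB97M-V/def2-TZVP//B3LYP-D3(BJ)/def2-SVP in the gas phase.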